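How high is the barrier for the hydrogen shift at this rhodium centre? The step to judge is this one: `[Rh+2:4]<-1<-2<-3<-4(<-[cH]5[cH-]1[cH]2[cH]3[cH]45)([O:6]C(C(C)(C)C)=[O:3])<-[n:2]1c(-c2cccc[cH:1]2)nc2c([n+]1[O-])C(C)(OC2(C)C)C>>[Rh+2:4]<-1<-2<-3<-4<-5(<-[cH-]6[cH]4[cH]3[cH]2[cH]61)([c:1]1c(cccc1)-c1nc2c(C(C)(OC2(C)C)C)[n+]([n:2]15)[O-])<-[O:6]=C(C(C)(C)C)[OH:3]`.

Both energies and geometries come from OrbMol v2, a neural network potential. The answer begins with a reading of the drawing and then follows the reactant form, the transition state and the product form in turn.

What sits on the metal? At the start Rh4 bears cyclopentadienyl and pivalate. The third partner is N2, in a heteroaromatic ring with an oxide on the neighbouring nitrogen and a fused oxygen ring that has methyl pairs on both carbons beside its oxygen. That heteroaromatic ring carries a phenyl group on the carbon beside N2. C1 is an ortho carbon of this phenyl group, and H1 sits on C1. O6 lies on the metal, and O3 stands on the same carbon as O6.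

Which atoms change partners? As drawn, Rh4-C1 and H1-O3 form, and C1-H1 breaks. What happens here is a carbon-hydrogen cleavage at rhodium in which a bound carboxylate takes the hydrogen. The end drawing completes a five-membered ring through Rh4, C1 and N2, and the acid formed stays on the metal through O6.

The drawing leaves two questions open. How does C1 stand towards the metal at the start? At the start C1 is within reach of Rh4, a contact that is not drawn. What is the overall charge, given the labels on the metal, a ring carbon, the oxide and its nitrogen? The complex is a cation with one charge, computed without a counterion.

Where is the hydrogen on its way? C1-H1 passes from 1.09 Å in the reactant form to 1.26 Å at the transition state. At the saddle point H1-O3 is 1.43 Å, in the product form 0.98 Å. Along what line does it travel? At the transition state the angle C1-H1-O3 comes to 160°.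

How does the metal take up the carbon? Rh4-C1 goes from 2.51 Å through 2.23 Å at the saddle point to 2.02 Å. At the saddle point the angle O6-Rh4-C1 comes to 101°. The angle N2-Rh4-C1 runs from 77° in the transition structure to 78° in the product form.

Do the other contacts on the metal hold? Rh4-N2 keeps the value 2.09 Å from start to end. Rh4-O6 goes from 2.02 Å through 2.05 Å in the transition structure to 2.13 Å.

OrbMol v2 was fitted to ωB97M-V/def2-TZVPD, and a small network trained at this level on similar steps corrected the electronic energies. The energies come next, and they settle the opening question. The scale is gas-phase electronic energy, from the starting minimum. The step demands a climb of 4.2 kcal/mol to the saddle point. The barrier is that of a single initial conformer. The barrier starts from the form with a free carboxylate arm, not from the chelate. The second minimum sits 18.8 kcal/mol below the first. Electronic energies include no zero-point energy, while a hydrogen moves in this step. The earlier and later steps of the cycle were not calculated.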